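What can be read off the drawing alone? The acetyl member is `C/[N+:10]([CH2-:8])=[CH:5]/[C:2](C)=[O:9].C[C:6]#[C:3]c1ncco1>>C[N:10]1[CH2:8][C:6](C)=[C:3](c2ncco2)[C@@H:5]1[C:2](C)=[O:9]`, and the vinyl member keeps the alkyne `C[C:6]#[C:3]c1ncco1` but meets `C=C/[CH:5]=[N+:10](\[CH2-:8])C` in its place. In both, the alkyne carries an oxazole ring on C3 and a methyl group on C6. In both, the other molecule is drawn with a formal negative charge on the methylene end C8, a formal positive charge on N10, and a double bond from N10 to C5. Two bonds form, C5-C3 and C8-C6. The product ring holds five atoms: C5, C3, C6, C8 and N10. C3-C6, the triple bond of the alkyne, is drawn double in the product, and the C5-N10 double bond becomes single.

The one change is the group on C5, an atom that gains a bond in this step. In the acetyl member C5 carries C2, the carbonyl carbon with O9. In the vinyl member C5 carries a carbon-carbon double bond.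

The forecaster reasoned that the acetyl group would pull charge out of the three-atom system around N10. It reasoned that this would make the acetyl member less nucleophilic toward C3. The vinyl group was thought to delocalize that charge only slightly. The forecaster expected C5 of the vinyl member to approach C3 more easily. The forecaster concluded that the vinyl member would have the lower barrier, and it guessed a size for the gap.

Unless the sentence names something else, read every energy as electronic energy at ωB97M-V/def2-TZVP on geometries from B3LYP-D3(BJ)/def2-SVP in the gas phase and every barrier as measured from the complex of the two partners. The blind forecast that the vinyl member would have the lower barrier holds: the barrier in electronic energy above the complex of the two partners at ωB97M-V/def2-TZVP//B3LYP-D3(BJ)/def2-SVP in the gas phase for the vinyl member, 7.5 kcal/mol, is lower than that for the acetyl member, 13.5 kcal/mol. On the size of the gap, the blind forecast of 2.0 kcal/mol for the gap by which the vinyl member would lie below the other, both barriers taken in electronic energy above the complex of the two partners at ωB97M-V/def2-TZVP//B3LYP-D3(BJ)/def2-SVP in the gas phase, came out 4.0 kcal/mol too small. Across the pair, the barrier in electronic energy above the complex of the two partners at ωB97M-V/def2-TZVP//B3LYP-D3(BJ)/def2-SVP in the gas phase of the vinyl member lies 6.0 kcal/mol below that of the acetyl member.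

What has to be known next about the two transition states? The bond orders are of Wiberg's kind, in the IAO basis, at B3LYP-D3(BJ)/def2-SVP. How far has the new bond at C5, the atom with the changed group, come? The share of its change in bond order that C5-C3 has made at the transition state of the acetyl member, 19%, is larger than that at the transition state of the vinyl member, 11%. And the other forming bond, C8-C6? The two members are about the same in the mean share of their change in bond order that the two forming bonds have made and the share of its change in bond order that C8-C6 has made, all at the transition state. How evenly do the two forming bonds change? The synchronicity at the transition state of the vinyl member, 0.54, is smaller than that at the transition state of the acetyl member, 0.87. Within the vinyl member, at the transition state of the vinyl member, C5-C3 is less advanced than C8-C6. What of the place of the saddle point on the path? The transition state is early in both members. Where does the step end? The reaction energy in electronic energy between the minima at the two ends of the path at ωB97M-V/def2-TZVP//B3LYP-D3(BJ)/def2-SVP in the gas phase for the acetyl member, -63.3 kcal/mol, is higher than that for the vinyl member, -77.8 kcal/mol.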